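At the reactant end of the path I have two small molecules in front of me, `C=CC[N+:5](=[CH2:9])[O-:2]` and `CC(C)O[CH:6]=[CH2:4]`, and nothing has joined them yet. On the nitrone side, N5 carries a formal plus charge and O2, bonded to it, a formal minus charge. N5 also has a double bond to the methylene carbon C9 and a single bond to an allyl group. On the alkene side, C6 carries the isopropoxy group through its oxygen and has a double bond to the terminal carbon C4. The drawing ends with `C=CC[N:5]1[CH2:9][CH2:4][C@@H:6](OC(C)C)[O:2]1`. The step drawn here, read from left to right, is a 1,3-dipolar cycloaddition of a nitrone to an alkene.

Reading the two drawings against each other, I see two new bonds: C9-C4 forms and O2-C6 forms. C9-N5 drops to a single bond and C4-C6 drops to a single bond. The formal charges on N5 and O2 are gone on the right-hand side. The product holds a ring of five atoms. N5 and O2 are neighbours in that ring, the allyl group stays on N5, and C6 now holds two oxygens, O2 and the one of the isopropoxy group. The path calculated here is the endo one, with the isopropoxy group as the reference, and the reacting atoms form a ring of five atoms in its transition state.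

The bonds to watch are C9-C4 and O2-C6, and bond orders are Wiberg bond orders in the IAO basis. Energies are given in electronic energy at B3LYP-D3(BJ)/def2-SVP in the gas phase and a barrier is counted from the complex of the two partners, unless something else is named. Where does the transition state lie? The transition state lies at 44% of the stretch of the path in which the bonds change. Look at the pairs C9, C4 and O2, C6: 44% into the stretch of the path in which the bonds change, the electronic energy at B3LYP-D3(BJ)/def2-SVP in the gas phase stands at 13.6 kcal/mol above the complex of the two partners; C9-C4 is 2.15 Å long (bond order 0.41), O2-C6 is 2.24 Å long (0.28). How high is the climb to it? The calculation finds a barrier of 13.6 kcal/mol at B3LYP-D3(BJ)/def2-SVP in the gas phase, in electronic energy, above the complex of the two partners. Beside it stands a barrier of 16.7 kcal/mol at ωB97M-V/def2-TZVP//B3LYP-D3(BJ)/def2-SVP in the gas phase, in electronic energy, above the complex of the two partners. For someone planning this reaction, is this transition state early or late? Early or late is judged here by the bond orders: on average the two forming bonds have come 35% of their way at the transition state (early under 40%, late over 60%), which makes it early; the place on the way, in per cent of the stretch, is a second measure. The path has a single stage.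

In the drawn product C9 links N5 to C4, and C6 links C4 to O2. Now read C9-C4 and O2-C6 again: 98% into the stretch of the path in which the bonds change, the electronic energy at B3LYP-D3(BJ)/def2-SVP in the gas phase stands at 22.2 kcal/mol below the complex of the two partners; C9-C4 is 1.56 Å long (bond order 0.97), O2-C6 is 1.58 Å long (0.84). From the point at 98% of that stretch the energy has 5.8 kcal/mol yet to fall to the minimum at the product end of the path. The step comes with a -28.0 kcal/mol reaction energy at B3LYP-D3(BJ)/def2-SVP in the gas phase, in electronic energy, between the minima at the two ends of the path.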